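Take the structures as drawn, and look at what sits on the reacting atoms: `O=[C:3]1[CH2:6][C@:1](c2ccccc2)(c2ccoc2)[O:4]1>>O=[C:3]=[O:4].c1ccc([C:1](c2ccoc2)=[CH2:6])cc1`. The step drawn here, read from left to right, is a loss of carbon dioxide from a beta-lactone ([2+2] cycloreversion to an alkene).

What do you have on the left? One molecule, built round a four-membered ring of C3, C6, C1 and O4. C3 is the carbonyl carbon: it bears the unlabelled carbonyl oxygen outside the ring, and its two ring neighbours are the ring oxygen O4 and the methylene carbon C6. The ester group of the lactone therefore lies inside the ring. C6 carries two hydrogens, and its ring neighbours are C3 and C1.

And C1? It carries no hydrogen. It bears a phenyl ring and a furan ring, and its other two bonds are those to O4 and C6. The furan ring is joined through a ring carbon that is not next to the furan oxygen. With four different groups around it, C1 is a stereocentre, and it is drawn with one configuration.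

Which bonds change? Read round the ring and take every bond in turn. C6-C3 breaks. C1-O4 breaks. These two lie opposite each other in the four-membered ring. Of the two ring bonds that remain, C6-C1 rises to a double bond and O4-C3 rises to a double bond. Do the phenyl and furan rings take part? Neither has a bond on the list of changes, and both appear unaltered on the right.

What is new on the right? There are two molecules where there was one. C3 now bears two double bonds to oxygen, one of them to O4, and that molecule is carbon dioxide. The other is an alkene with a new double bond between C1 and C6: C1 bears the phenyl and furan rings, and C6 is a methylene end with its two hydrogens.

Counted from the reactant at its lowest located minimum; in this class one molecule passes through the saddle point; all at B3LYP-D3(BJ)/def2-SVP, geometries and harmonic frequencies too, as an ideal gas at 298.15 K and 1 atm. Added here are the changes in zero-point energy and thermal enthalpy and the entropy term, which is minus the temperature times the change in entropy. This reaction's barrier: 25.1 kcal/mol in electronic energy, 23.1 kcal/mol in free energy; the correction is -2.0 kcal/mol. The entropy term alone comes to -0.4 kcal/mol: a single molecule keeps its translation and nearly all its rotation on the way to the saddle point. In the 170 reactions counted for this class the median correction is -2.9 kcal/mol, four in five from -3.4 kcal/mol to -2.3 kcal/mol; here it lies over that range. A margin of 0.6 kcal/mol around the electronic barrier less 2.9 kcal/mol took in at least four in five of these reactions: keep it for a further reaction. What the median correction gives here, 22.2 kcal/mol, misses the computed 23.1 kcal/mol by 0.9 kcal/mol: outside the margin. With the geometries unchanged, a better level, ωB97M-V/def2-TZVP, gives this step an electronic barrier of 32.6 kcal/mol.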